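`COC(=O)C[C@H:4](C)[C:1](=O)[CH:5]=[N+:9]=[N-:7]`

Bonds C4-C5, C4-C1 and C5-N9 are the ones at stake in `COC(=O)C[C@H:4](C)[C:1](=O)[CH:5]=[N+:9]=[N-:7]>>COC(=O)C[C@H:4](C)[CH:5]=[C:1]=O.[N:9]#[N:7]`. The step drawn here, read from left to right, is a Wolff rearrangement.

What does the reactant carry at these atoms? It is a diazo ketone. C1 is the ketone carbon, bonded to its oxygen, to C4 and to C5. C5 bears one hydrogen and the diazo group, with the formal positive charge on N9 and the formal negative charge on the terminal N7. C4 is a stereocentre bearing a hydrogen, a methyl group and a methylene group that leads on to the methyl ester.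

Which bonds change? C5-N9 breaks, and N9 with N7 leaves as dinitrogen, in which N9-N7 is a triple bond. C4-C1 breaks and C4-C5 forms.

What is new in the product? C1-C5 rises to a double bond, giving a ketene: C1 now bears its oxygen and C5, each by a double bond, and C5 bears its hydrogen and C4.

Gas phase, electronic energies, barriers from the reactant at its lowest located minimum; the geometries come from B3LYP-D3(BJ)/def2-SVP. Between B3LYP-D3(BJ)/def2-SVP and B3LYP-D3(BJ)/def2-TZVP this step's barrier moves by -4.9 kcal/mol: from 44.5 kcal/mol to 39.6 kcal/mol. Computed alike, 110 steps of its class show a median move of -5.7 kcal/mol; eight of ten of those steps lie between -6.2 kcal/mol and -4.9 kcal/mol: this step lies at the upper edge of that span. What carries over to a next step computed alike is the barrier at B3LYP-D3(BJ)/def2-SVP plus the class's median, with an allowance of 0.8 kcal/mol, as an estimate of the barrier at B3LYP-D3(BJ)/def2-TZVP: among the steps counted the allowance covered eight of ten or more. If nothing is added, this step's barrier at B3LYP-D3(BJ)/def2-SVP is 4.9 kcal/mol off the one at B3LYP-D3(BJ)/def2-TZVP; the median puts the sum at 38.8 kcal/mol, a distance of 0.8 kcal/mol: within the allowance. The 110 steps counted include this step.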